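Student: Which bonds change in this step, and what does its computed barrier look like?

Tutor: Start with the groups at the reacting atoms in the reaction as drawn: `COc1cccc([C:2]2=[CH:6][CH2:3][C:5](=O)[O:7][C@H:1]2C)c1>>COc1cccc(/[C:2]([CH:6]=[CH2:3])=[CH:1]\C)c1.O=[C:5]=[O:7]`.

The step drawn here, read from left to right, is a retro-hetero-Diels-Alder loss of carbon dioxide from a 3,6-dihydro-2-pyranone to a diene.

The reactant holds a six-membered ring made of C1, C2, C6, C3, C5 and O7. C1 is a ring carbon that bears a methyl group and one hydrogen, and it is attached to O7. Beside it stands C2, which bears a phenyl ring with a methoxy group in the meta position and is drawn double to C6. C6 bears one hydrogen. C3 is a methylene carbon between C6 and C5. C5 is the carbonyl carbon of a cyclic ester group: it carries the carbonyl oxygen and is attached to O7.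

Two bonds break: C3-C5 and C1-O7. These two cuts free C5 with both its oxygens, and that unit leaves as `O=[C:5]=[O:7]`. In it, O7-C5 rises to a double bond. In the carbon chain left behind, C3-C6 rises to a double bond, C2-C1 rises to a double bond, and C6-C2 drops to a single bond. The other product is the diene `[CH2:3]=[CH:6]/[C:2](=[CH:1]/C)c1cccc(OC)c1`. Its four diene carbons run C3, C6, C2, C1: C3 is the methylene end, and C1 is the other end, with the methyl group on it.

All barriers rest on electronic energies from B3LYP-D3(BJ)/def2-SVP; every structure stays as optimised in the gas phase; a solvent model changes the energy alone; as its zero a barrier has the reactant at its lowest located minimum.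

This step's barrier is 34.7 kcal/mol in a conductor-like polarizable continuum model of acetonitrile and 35.2 kcal/mol in the SMD (solvation model based on density) continuum model of acetonitrile; the shift with the change of model is +0.5 kcal/mol.

Among the steps counted for the class, 493 in all, eight of ten shifts lie from +0.3 kcal/mol to +1.1 kcal/mol, around a median of +0.7 kcal/mol; this step is one of the counted; it lies within that span.

Should a further step of the class come up, the estimate of the barrier in the SMD model of acetonitrile is the value in the conductor-like model of acetonitrile plus 0.7 kcal/mol, in most cases within 0.4 kcal/mol, the span's greatest distance from the median; the margin tells how well the one model's barrier can stand in for the other's, nothing on either model's accuracy; at 0.4 kcal/mol the margin is over half of the median's 0.7 kcal/mol: the rule says which way the barrier shifts rather than how far.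

Carried out on this step, the rule gives 34.7 kcal/mol plus 0.7 kcal/mol, that is 35.4 kcal/mol; computed in the SMD model of acetonitrile, the barrier is 35.2 kcal/mol, and that leaves 0.2 kcal/mol, inside the margin; with nothing added the gap would be 0.5 kcal/mol.

How often such an estimate holds was counted on some computed cases of the class; for further cases it may hold less often.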